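The forecaster's first thought on seeing `C1CC2(OCCO2)Cc2c1c1c(s2)nc(C)c2[c:4](n(Cc3ccccc3)nc12)[O-:7].C[CH2:9][Br:5]>>c12[c:4]([O:7][CH2:9]C)n(nc2c2c(nc1C)sc1CC3(OCCO3)CCc12)Cc1ccccc1.[Br-:5]` went to the charged oxygen O7 as the atom that would attack C9 of the bromoethane and drive out bromide. The drawing shows a displacement of halide from an alkyl halide by an aryloxide.

As drawn, O7 sits on C4 and carries the negative charge, C9 is the methylene carbon bearing Br5, and C4 lies beside a ring nitrogen with a benzyl group. Between the two sides of the drawing, O7-C9 forms and C9-Br5 breaks.

The forecaster reasoned that the charge on O7 would spread into the fused ring system. It reasoned that the large framework would stabilise that charge further and make O7 less basic. It expected the displacement to release less energy than one by a simple alkoxide. The forecaster pictured the two partners as held to each other by charge and dipole before any bond changed. It reasoned that charge would then have to move out of a well-spread anion into a transition state sharing it between O7 and Br5. The forecaster judged that the methyl group on C9 would add a little to the climb. The forecaster expected a somewhat late transition state because the oxygen was stabilised and the reaction only moderately downhill. It expected C9-Br5 to be stretched well beyond its normal length. It expected O7-C9 to stay clearly longer than a finished ether bond.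

Now to the calculation. The origin of both energies and geometries is OrbMol v2 (a neural network potential). Gas-phase electronic energy is meant, counted from the partners' complex, unless noted. For this displacement the calculation finds a 20.5 kcal/mol barrier. The blind forecast of 17.0 kcal/mol for the barrier lies 3.5 kcal/mol under the calculated value. A single starting conformer lies behind the barrier.

Next come the bonds at the transition state. Bond orders (Wiberg) and charges stem from GFN2-xTB. The optimised structure carries a bond order of 0.32 for O7-C9 in the transition state, a bond order of 0.48 for C9-Br5 and a bond order of 1.33 for C4-O7.

Turning to the oxygen side, the product has O7-C9 at 1.47 Å at the end of the path, and the saddle point has O7-C9 of length 2.01 Å in the transition state. The forecast of 1.97 Å for O7-C9 is 0.04 Å shorter than the calculated value.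

On the bromine side, the reactant shows C9-Br5 at 1.97 Å at the reactant end, and the saddle point shows C9-Br5 at 2.52 Å at the transition state. The guess of 2.40 Å for C9-Br5 is 0.12 Å shorter than the calculated value. The potential was fitted to ωB97M-V with def2-TZVPD.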